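`N#Cc1ccc(C[CH2:6][C:5](=O)[CH:2]=[N+:4]=[N-:1])cc1`

Three neighbours are bonded to the carbonyl carbon C5 in the reaction `N#Cc1ccc(C[CH2:6][C:5](=O)[CH:2]=[N+:4]=[N-:1])cc1>>N#Cc1ccc(C[CH2:6][CH:2]=[C:5]=O)cc1.[N:4]#[N:1]`: its oxygen, the methylene carbon C6 and the diazo carbon C2. C2 bears one hydrogen and the diazo group, in which N4 is the central nitrogen with a formal positive charge and N1 the terminal nitrogen with a formal negative charge. C6 bears two hydrogens and is joined through a second methylene carbon to a benzene ring, and the cyano group stands para to that chain on the ring. The ring and the cyano group appear unchanged on both sides of the arrow.

Reading across that arrow gives the bonds that must change. C6 and C2 share the neighbour C5, so they stand one atom apart in the reactant. On the product side C6 is bonded to C2, and C5 has lost the chain: C6-C2 forms and C6-C5 breaks. The chain has thus shifted from the carbonyl carbon to the carbon next to it. At C2 the diazo group is gone: C2-N4 breaks, and N4 and N1 depart as a molecule of dinitrogen, where N4-N1 rises to a triple bond. The formal charges of the diazo group, equal and opposite, have no counterpart in the products as drawn. C5-C2 rises to a double bond. C5 keeps its double bond to oxygen, so it carries two double bonds in the product, and the organic fragment is a ketene. C2 keeps its hydrogen, C6 keeps its two, and every carbon of the reactant stays in that ketene. All of these changes belong to the same step, with one saddle point between the reactant and the two products. How high does that saddle point lie?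

No structure was relaxed in a solvent: each number there rests on single points at the gas-phase geometries and is set against the gas phase; energies are electronic, at B3LYP-D3(BJ)/def2-SVP, the barrier counted from the minimum at the reactant end of the path; 0.5 kcal/mol or less counts as about the same. The calculation finds a barrier of 43.9 kcal/mol in the gas phase. In acetonitrile the conductor-like model lowers the barrier by 0.7 kcal/mol and SMD leaves it unchanged to the tenth of a kcal/mol: the second counts as about the same as in the gas phase. In toluene the conductor-like model lowers the barrier by 0.5 kcal/mol and SMD raises it by 0.7 kcal/mol: the first counts as about the same as in the gas phase. Acetonitrile and toluene leave the barrier about where the other does, 0.2 kcal/mol apart, both in the conductor-like model. Charges are IAO charges. The labelled atoms are, as drawn, the diazo carbon C2, the diazo nitrogens N4 and N1, the carbonyl carbon C5 and the methylene carbon C6; at them C6-C2 forms, C6-C5 and C2-N4 break, C5-C2 rises to a double bond and N4-N1 rises to a triple bond. Signs aside, the labelled atoms bear 0.34 e less charge at the transition state than at the reactant end of the path. Take 100 steps computed alike whose labelled atoms bear over 0.10 e less charge, signs aside, at the transition state: acetonitrile in the conductor-like model lowers the barrier in 31 of them, leaves it about the same in 36 and raises it in 33; this step is among the 31 with the lower barrier; in SMD acetonitrile leaves this step's barrier about the same. On the same geometries the more reliable ωB97M-V/def2-TZVP gives this step a gas-phase barrier of 33.5 kcal/mol.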